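Which bonds have to be made and broken in `CC[C:2]#[N+:4][CH2-:3].CS[CH:5]=[CH2:6]>>CC[C:2]1=[N:4][CH2:3][CH2:6][C@H:5]1SC`?

The step drawn here, read from left to right, is a 1,3-dipolar cycloaddition of a nitrile ylide to an alkene.

No bond breaks. Two bonds form: C2-C5 and C3-C6. C5-C6 drops to a single bond. The triple bond between C2 and N4 is drawn as a double bond in the product.

What does each reactant bring to those atoms? The ylide carries an ethyl group on C2, a positive charge on N4 and a negative charge on the methylene carbon C3. The alkene carries a methylthio group on C5, and C6 is its terminal methylene.

What does the product look like? It is a five-membered ring with one nitrogen and no formal charges. The ethyl and methylthio groups stand on the adjacent ring carbons C2 and C5, and C5 is a stereocentre drawn in one configuration.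

Each barrier stands above the separated molecules; every structure stays as optimised in the gas phase; a solvent model changes the energy alone; one level serves throughout, B3LYP-D3(BJ)/def2-SVP, and the energies are electronic. For this step the calculation gives a barrier of 4.2 kcal/mol in the gas phase and of 6.0 kcal/mol in a conductor-like polarizable continuum model of acetonitrile; that makes a shift of +1.8 kcal/mol. Across the 166 steps counted in this class, eight of ten shifts lie from +0.8 kcal/mol to +2.7 kcal/mol, around a median of +1.8 kcal/mol; this step belongs to those counted and lies within that span. Should a further step of the class come up, the barrier in the gas phase plus 1.8 kcal/mol serves as the estimate of the one in the conductor-like model of acetonitrile; the margin on that is 1.0 kcal/mol (so far does the span reach from its median); the margin is as wide as the shift scatters in the class and says nothing of a model's accuracy; with 1.0 kcal/mol of margin on 1.8 kcal/mol, eight cases of ten share the sign of the shift, while its size runs from +0.8 kcal/mol to +2.7 kcal/mol. Put to this step, the rule gives 4.2 kcal/mol plus 1.8 kcal/mol, or 6.0 kcal/mol: to the tenth the barrier computed in the conductor-like model of acetonitrile; the barrier in the gas phase, left as it is, lies 1.8 kcal/mol from the value computed in the conductor-like model of acetonitrile.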